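A: How high is the barrier of this step, and how far does the number differ from one level of theory to another?

B: Let us begin with the ring of atoms in which the bonds change: at the saddle point of `C[C:5](=O)[OH:3].C/[CH:2]=[N:9]/O>>C[C:5](=O)[N:9](O)[CH:2](C)[OH:3]`, the reacting atoms C5, O3, C2 and N9 form a ring of four. Now read the two sides of the drawing. On the left, the carbonyl carbon C5 carries the hydroxyl oxygen O3, and C2 is doubly bonded to N9, a nitrogen that bears a hydroxyl group of its own. On the right, C5 is bonded to N9, and O3 is bonded to C2. So C5-N9 forms, O3-C2 forms, C5-O3 breaks, and C2-N9 drops to a single bond, all in the same step. Go round the ring and you meet each of these four bonds as one of its edges.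

The saddle point and the minima on both sides were optimised at B3LYP-D3(BJ)/def2-SVP. Every other level here is a single point on those structures. That leaves three open questions. What does the dispersion term do to the barrier? What does going to M06-2X/def2-TZVP do to it? And how high is the barrier at each level?

What follows is electronic energy at B3LYP-D3(BJ)/def2-SVP in the gas phase wherever nothing else is named, with each barrier counted from the separated molecules. Take the shifts in turn, with the dispersion term to start with: at B3LYP-D3(BJ)/def2-SVP, in electronic energy, the D3(BJ) dispersion term lowers the barrier, counted from the separated molecules, by 5.9 kcal/mol. Next comes the change to the other functional and basis set together: going from B3LYP-D3(BJ)/def2-SVP to M06-2X/def2-TZVP//B3LYP-D3(BJ)/def2-SVP, in electronic energy in the gas phase, raises the barrier, counted from the separated molecules, by 5.7 kcal/mol. Now for the barriers themselves, beginning with the level of the geometry: keeping the structures of the saddle point and of the minima on both sides as B3LYP-D3(BJ)/def2-SVP gave them, the barrier in electronic energy above the separated molecules in the gas phase is 47.5 kcal/mol at B3LYP-D3(BJ)/def2-SVP, 53.4 kcal/mol at B3LYP/def2-SVP and 53.2 kcal/mol at M06-2X/def2-TZVP.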